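Name the bonds that have to be made and broken, by their atom labels, as you read this step: `[H]/[N:6]=[C:5](/[CH:3]=[C:7](/C)[NH2:9])[CH2:10]C>>C[CH3:10].[H]/[N:9]=[C:7](\C)[CH:3]=[C:5]=[NH:6]`. A class here gathers steps in which the same bonds change; in this step a carbon-hydrogen bond forms, a carbon-carbon bond breaks, a hydrogen-nitrogen bond breaks, a carbon-carbon single bond becomes a double bond, a carbon-nitrogen single bond becomes a double bond and a carbon-carbon double bond becomes a single bond; its fellow members are steps that start from one molecule, from a public data set, recomputed here. The class takes in which changing bonds share an atom and leaves out all else in a structure; in size the members go up to 9 non-hydrogen atoms. What do you start from? A single open chain, `[H]/[N:6]=[C:5](/[CH:3]=[C:7](/C)[NH2:9])[CH2:10]C`. N6 carries one hydrogen and a double bond to C5. C5 also carries C3 and an ethyl group, attached through its methylene carbon C10. C3 bears one hydrogen and a double bond to C7, and C7 carries a methyl group and the amino nitrogen N9, which holds H9 and one further hydrogen. Which bonds break? N9-H9 breaks, and C10-C5 breaks. Which bond forms? C10-H9 forms. What happens along the chain? C7-N9 rises to a double bond, C7-C3 drops to a single bond, and C5-C3 rises to a double bond. Two molecules come out. The ethyl group leaves as ethane, `CC`. In the other product, `[H]/[N:9]=[C:7](\C)[CH:3]=[C:5]=[NH:6]`, C5 now has double bonds to C3 and N6, and N9 keeps one hydrogen beside its new double bond to C7. At the saddle point, six of the seven named atoms form a ring, and the other labelled atom lies outside it. Barriers from the minimum at the reactant end of the path, in electronic energy, in the gas phase, on geometries optimised at B3LYP-D3(BJ)/def2-SVP. Between B3LYP/def2-SVP and B3LYP-D3(BJ)/def2-SVP this step's barrier moves by +0.2 kcal/mol: from 65.0 kcal/mol to 65.2 kcal/mol. For that change the class's median is -0.5 kcal/mol over 30 steps computed alike; eight of ten lie between -1.4 kcal/mol and 0.0 kcal/mol; this step lies over the upper end of that span. In the median the class hardly moves, by -0.5 kcal/mol: what matters is the allowance; what carries over to a next step computed alike is the barrier at B3LYP/def2-SVP plus the class's median, with an allowance of 0.9 kcal/mol, as an estimate of the barrier at B3LYP-D3(BJ)/def2-SVP: in the class itself that held for eight of ten or more of the steps. For this step the sum of 65.0 kcal/mol and the median is 64.5 kcal/mol; the barrier at B3LYP-D3(BJ)/def2-SVP is 65.2 kcal/mol, 0.7 kcal/mol away, within the allowance; without the median the distance is 0.2 kcal/mol; for this one step adding the median widens the miss; the allowance is the longer of the span's two sides from the median, so a step beyond the end nearer the median can still lie within the allowance. This step is one of the 30 steps counted.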